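`C[N+:2](=[CH2:4])[CH2-:8].Clc1ccc([C:5]#[CH:6])cc1`

For five members that differ only in the group on C5, how high is the barrier, and which other computed quantity changes from member to member along with it?

C4-C6 and C8-C5 are the two bonds to be made in `C[N+:2](=[CH2:4])[CH2-:8].Clc1ccc([C:5]#[CH:6])cc1>>C[N:2]1[CH2:4][CH:6]=[C:5](c2ccc(Cl)cc2)[CH2:8]1`, the reaction of the 4-chlorophenyl member. No bond is drawn as breaking outright. C4-N2 drops to a single bond. C6-C5, a triple bond in the alkyne `C#Cc1ccc(Cl)cc1`, ends as the double bond of the new ring. The partner of the alkyne is `[CH2:4]=[N+:2]([CH2-:8])C`, the same molecule in all five members. It has a positive formal charge on N2 and a negative one on C8, and N2 carries a methyl group.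

Now read the ring in the product `C[N:2]1[CH2:4][CH:6]=[C:5](c2ccc(Cl)cc2)[CH2:8]1`. N2 is joined to C4 and to C8, C4 to C6, C6 to C5 and C5 to C8, so a ring of five atoms closes. At the transition state of every member the reacting atoms form a ring of five atoms, and the labels of these atoms are the same throughout.

What differs is the halogen on the phenyl ring attached to C5. It stands outside the reacting atoms, on the aryl group and never on C5 itself. The place of the halogen gives three groups. In the 4-chlorophenyl member and in the 4-bromophenyl member, `[CH:6]#[C:5]c1ccc(Br)cc1`, it sits on the ring carbon opposite the one joined to C5, three ring bonds away. In the 3-fluorophenyl member, `[CH:6]#[C:5]c1cccc(F)c1`, and the 3-chlorophenyl member, `[CH:6]#[C:5]c1cccc(Cl)c1`, it sits two ring bonds away. In the 2-fluorophenyl member, `[CH:6]#[C:5]c1ccccc1F`, it sits on the ring carbon right beside the one joined to C5. The element gives a second grouping: fluorine in two members, chlorine in two, bromine in one.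

Several questions are then open. How high is each barrier? Do members that share a place of the halogen also share a barrier? Does the reaction energy change along with the barrier? Do the distances of the two new bonds, or the charges on the alkyne carbons, differ from member to member?

The barriers come next. The level is ωB97M-V/def2-TZVP//B3LYP-D3(BJ)/def2-SVP in the gas phase and the energies are given in electronic energy, unless something else is named; a barrier is counted from the separated molecules. Take the two members with the halogen three ring bonds away: the barrier in electronic energy above the separated molecules at ωB97M-V/def2-TZVP//B3LYP-D3(BJ)/def2-SVP in the gas phase for the 4-chlorophenyl member, -0.8 kcal/mol, and that for the 4-bromophenyl member, -0.9 kcal/mol, are about the same. For the two members that carry fluorine, the barrier in electronic energy above the separated molecules at ωB97M-V/def2-TZVP//B3LYP-D3(BJ)/def2-SVP in the gas phase for the 3-fluorophenyl member, -1.2 kcal/mol, is higher than that for the 2-fluorophenyl member, -2.3 kcal/mol. The remaining member has a barrier of -1.3 kcal/mol in electronic energy above the separated molecules at ωB97M-V/def2-TZVP//B3LYP-D3(BJ)/def2-SVP in the gas phase for the 3-chlorophenyl member. Across all five, the calculation spans a range of 1.5 kcal/mol between the lowest and the highest value of the barrier in electronic energy above the separated molecules at ωB97M-V/def2-TZVP//B3LYP-D3(BJ)/def2-SVP in the gas phase in the series. The same saddle points also carry a range of 2.0 kcal/mol between the lowest and the highest value of the barrier in electronic energy above the separated molecules at B3LYP-D3(BJ)/def2-SVP in the gas phase in the series.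

Does the reaction energy go along with the barrier in these five members? In rising order of the reaction energy in electronic energy between the separate, relaxed molecules of the two sides at ωB97M-V/def2-TZVP//B3LYP-D3(BJ)/def2-SVP in the gas phase: the 2-fluorophenyl member, -88.3 kcal/mol, and the 3-chlorophenyl member, -87.9 kcal/mol, and the 3-fluorophenyl member, -87.9 kcal/mol, and the 4-bromophenyl member, -87.7 kcal/mol, and the 4-chlorophenyl member, -87.6 kcal/mol, about the same.

The saddle points themselves are the next place to look. The charges are IAO charges and the bond orders are of Wiberg's kind, in the IAO basis, at B3LYP-D3(BJ)/def2-SVP. The transition state is early in all five members. How long are the two new bonds at that point, member by member? Beginning with the two fluorine members, C8-C5 at the transition state of the 2-fluorophenyl member, 2.67 Å, is longer than C4-C6, 2.46 Å, and C8-C5 at the transition state of the 3-fluorophenyl member, 2.66 Å, is longer than C4-C6, 2.48 Å. The chlorine atom two ring bonds away comes with this geometry: C8-C5 at the transition state of the 3-chlorophenyl member, 2.67 Å, is longer than C4-C6, 2.47 Å. For the two members with the halogen three ring bonds away, C8-C5 at the transition state of the 4-chlorophenyl member, 2.66 Å, is longer than C4-C6, 2.47 Å, and C8-C5 at the transition state of the 4-bromophenyl member, 2.66 Å, is longer than C4-C6, 2.47 Å.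

One more quantity can be set side by side across the members, the charge on an atom of the alkyne. C6 is the alkyne carbon that bears a hydrogen atom, and C5 is the one that bears the aryl group. What charge does C6 carry at the saddle point? The optimised structures of the two members with the halogen three ring bonds away have C6 with a charge of -0.24 e at the transition state of the 4-chlorophenyl member and C6 with a charge of -0.23 e at the transition state of the 4-bromophenyl member. The two members with the halogen two ring bonds away have C6 with a charge of -0.23 e at the transition state of the 3-fluorophenyl member and C6 with a charge of -0.23 e at the transition state of the 3-chlorophenyl member. With fluorine on the ring carbon beside the one joined to C5, the calculation places C6 with a charge of -0.23 e at the transition state of the 2-fluorophenyl member.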